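`C[N-:9][N+:1]#[C:3]C(F)(F)F.C[C:2]#[CH:8]`

A trifluoromethyl group sits on C3 of `C[N-:9][N+:1]#[C:3]C(F)(F)F` and a methyl group on N9, while in `C[C:2]#[CH:8]` a methyl group sits on C2 and a single hydrogen on C8. The reaction as drawn is `C[N-:9][N+:1]#[C:3]C(F)(F)F.C[C:2]#[CH:8]>>C[n:9]1[n:1][c:3](C(F)(F)F)[c:2](C)[cH:8]1`. As drawn, from left to right, this step is a 1,3-dipolar cycloaddition of a nitrile imine to an alkyne.

The nitrile imine holds its reacting atoms in an open chain: N9 is bound to N1, and N1 is bound to C3 by a triple bond. Its formal charges stand on the two nitrogens, positive on N1 and negative on N9. N1 carries no substituent, so each end of the chain has one group and the centre has none. The other molecule is propyne, a terminal alkyne, in which C2 and C8 share a triple bond. C2 is the internal carbon of that bond and C8 the terminal one.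

Two bonds form, and each joins an end of the chain to a carbon of the alkyne. C3-C2 links the carbon end of the chain to the alkyne carbon that bears the methyl group. N9-C8 links the nitrogen end to the alkyne carbon that bears the hydrogen. Neither C3-N1 nor C2-C8 remains a triple bond in the drawn product.

What is new in the product is a five-membered ring of N9, N1, C3, C2 and C8, with no formal charges on it. N9 keeps its methyl group and C3 its trifluoromethyl group, C2 has its methyl group, and C8, now between N9 and C2, has its hydrogen. N1 stands in the ring with no substituent.

Both barriers count from the separated molecules, at B3LYP-D3(BJ)/def2-SVP, with geometries and harmonic frequencies of that level, as ideal gases at 298.15 K and 1 atm each; in this class two molecules meet at the saddle point. From electronic to Gibbs free energy a barrier adds three changes: zero-point energy, thermal enthalpy, and entropy times minus the temperature. A correction of +13.2 kcal/mol leads from 5.0 kcal/mol in electronic energy to 18.2 kcal/mol in free energy. By itself the entropy term is +12.8 kcal/mol: two molecules that moved freely are one unit at the saddle point, and that motion is now vibration. In the 108 reactions counted for this class the median correction is +12.3 kcal/mol, four in five from +11.3 kcal/mol to +13.9 kcal/mol; here it lies inside that range. Among these reactions a correction of +12.3 kcal/mol brought the electronic barrier to the one in free energy, within a margin of 1.6 kcal/mol, in at least four cases in five. For this reaction the sum is 17.3 kcal/mol, the computed barrier 18.2 kcal/mol: a gap of 0.9 kcal/mol, inside the margin.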